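The starting material `COC(=O)[c:10]1[cH:6]cc[c:2]([O:11][CH2:8][CH:4]=[CH2:5])[cH:3]1` is an allyl aryl ether. The ether oxygen O11 sits on ring carbon C2 and carries the allyl chain through the methylene C8, followed by C4 and the terminal methylene C5. Next to C2 in the ring is C3, which bears a hydrogen. On the other side of C3 comes C10, the carbon that holds the methyl ester group. C3 is therefore flanked by the oxygen-bearing carbon and the ester-bearing carbon.

The product `COC(=O)[C:10]1=[CH:6]C=C[C:2](=[O:11])[C@H:3]1[CH2:5][CH:4]=[CH2:8]` is a cyclohexadienone. C3-C5 forms, and O11-C8 breaks. C2-O11 rises to a double bond, giving the ketone. C8-C4 rises to a double bond, and C4-C5 drops to a single bond, so the allyl group arrives turned end for end. C3 ends up with four single bonds, to C2, C10, C5 and its hydrogen, and it is a stereocentre in the drawn product. The six atoms C3, C2, O11, C8, C4 and C5 make up the ring at the transition state, and its shape in the calculation is a boat. The bonds from C10 lie outside that ring.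

Three questions are open. Do C3-C5 and O11-C8 change side by side, or one after the other? Where along the way does the transition state lie? How high is the climb?

Some conventions are needed for what follows: the bond orders are of Wiberg's kind, in the IAO basis. For the energies, the level is B3LYP-D3(BJ)/def2-SVP in the gas phase and the energies are given in electronic energy, unless something else is named; a barrier is counted from the minimum at the reactant end of the path.

The thing to look at near the reactant end is the pair of distances, from the ether oxygen to its methylene and from the ring carbon to the allyl terminus. In the computed path, at 27% of the stretch of the path in which the bonds change the electronic energy at B3LYP-D3(BJ)/def2-SVP in the gas phase is 29.3 kcal/mol above the minimum at the reactant end of the path, with C3-C5 at 2.51 Å (bond order 0.10), O11-C8 at 1.84 Å (0.62).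

What is the sequence of the two bonds? The calculation finds that along the path C3-C5 lags behind O11-C8. Each bond also has its own marker: O11-C8 is half changed at 38% of the stretch of the path in which the bonds change, and C3-C5 is half changed at 65% of that stretch.

Next comes the top of the profile. As for its place, the transition state lies at 56% of that stretch. The climb to it comes out as a barrier in electronic energy above the minimum at the reactant end of the path at B3LYP-D3(BJ)/def2-SVP in the gas phase that comes to 36.6 kcal/mol. A single-point energy on the same geometries gives a barrier in electronic energy above the minimum at the reactant end of the path at ωB97M-V/def2-TZVP//B3LYP-D3(BJ)/def2-SVP in the gas phase that comes to 43.7 kcal/mol.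

What remains is the product end, where the ring carbon C3 and the allyl terminus C5 are the pair to watch, along with the gap between O11 and C8. Here at 97% of the stretch of the path in which the bonds change the electronic energy at B3LYP-D3(BJ)/def2-SVP in the gas phase is 23.6 kcal/mol above the minimum at the reactant end of the path, with C3-C5 at 1.70 Å (bond order 0.84), O11-C8 at 2.51 Å (0.03).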